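How high is the barrier of this step, and how does that number change with the kind of energy, the level of theory and the medium?

In `CC(C)(C)[C:6]([CH:7]=[CH2:4])=[CH2:9].FC[CH:2]=[O:1]>>CC(C)(C)[C:6]1=[CH:7][CH2:4][C@@H:2](CF)[O:1][CH2:9]1`, a tert-butyl group sits on C6, which bears the methylene end C9 and is bonded to C7, and C7 carries the second methylene end C4. The aldehyde carbon C2 carries a fluoromethyl group and is double-bonded to O1. C4-C2 and C9-O1 are the two bonds that form. C7-C6 rises to a double bond, while C4-C7, C6-C9 and C2-O1 each drop to a single bond. The product holds a six-membered ring of C2, O1, C9, C6, C7 and C4. The step drawn here, read from left to right, is a hetero-Diels-Alder reaction of a diene with a heterodienophile.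

The forecaster reasoned that the fluoromethyl group would make C2 more electrophilic and lower the barrier somewhat against a plain alkyl aldehyde. It judged that an aldehyde would still be a poor partner for an unactivated diene without a Lewis acid. It reasoned that the tert-butyl group would neither help nor hinder much. The forecaster pictured two pi bonds being traded for two sigma bonds. It expected the reaction to run downhill, with less reward than the all-carbon case for trading a carbon-oxygen pi bond for a sigma bond.

Here the level is ωB97M-V/def2-TZVP//B3LYP-D3(BJ)/def2-SVP in the gas phase, energies are told in electronic energy and a barrier is measured from the separated molecules, save where something else is named. The calculation gives a barrier of 21.9 kcal/mol at ωB97M-V/def2-TZVP//B3LYP-D3(BJ)/def2-SVP in the gas phase, in electronic energy, above the separated molecules. The blind forecast of 29.0 kcal/mol for the barrier in electronic energy above the separated molecules at ωB97M-V/def2-TZVP//B3LYP-D3(BJ)/def2-SVP in the gas phase lies 7.1 kcal/mol over the calculated value.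

Now the kind of energy. Zero-point energy comes first, with a barrier of 24.4 kcal/mol at ωB97M-V/def2-TZVP//B3LYP-D3(BJ)/def2-SVP in the gas phase, in electronic energy with zero-point energy, above the separated molecules. Enthalpy then stands at a barrier of 23.3 kcal/mol at ωB97M-V/def2-TZVP//B3LYP-D3(BJ)/def2-SVP in the gas phase, in enthalpy, above the separated molecules. The free energy of activation is the Gibbs energy of the saddle point minus that of the separated molecules, the quantity that enters the rate constant. Its first value here is a barrier of 37.6 kcal/mol at ωB97M-V/def2-TZVP//B3LYP-D3(BJ)/def2-SVP in the gas phase, in free energy (harmonic, 1 atm), above the separated molecules. Changing the standard state brings a barrier of 35.7 kcal/mol at ωB97M-V/def2-TZVP//B3LYP-D3(BJ)/def2-SVP in the gas phase, in free energy (harmonic, 1 M), above the separated molecules. Another treatment of the low modes brings a barrier of 38.2 kcal/mol at ωB97M-V/def2-TZVP//B3LYP-D3(BJ)/def2-SVP in the gas phase, in free energy (low modes after Grimme, 1 atm), above the separated molecules. Its counterpart in the other standard state is a barrier of 36.3 kcal/mol at ωB97M-V/def2-TZVP//B3LYP-D3(BJ)/def2-SVP in the gas phase, in free energy (low modes after Grimme, 1 M), above the separated molecules.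

Next comes the level of theory. The barrier in electronic energy above the separated molecules in the gas phase, always with the saddle point and the minima on both sides as optimised at B3LYP-D3(BJ)/def2-SVP, comes to 14.6 kcal/mol at B3LYP-D3(BJ)/def2-SVP, 20.8 kcal/mol at B3LYP/6-31G(d), 19.0 kcal/mol at B3LYP-D3(BJ)/def2-TZVP, 17.5 kcal/mol at M06-2X/6-31G(d) and 21.9 kcal/mol at ωB97M-V/def2-TZVP. Shift by shift, in electronic energy in the gas phase, the change from B3LYP-D3(BJ)/def2-SVP to B3LYP/6-31G(d)//B3LYP-D3(BJ)/def2-SVP raises the barrier, counted from the separated molecules, by 6.2 kcal/mol. In electronic energy in the gas phase, the change from B3LYP-D3(BJ)/def2-SVP to B3LYP-D3(BJ)/def2-TZVP//B3LYP-D3(BJ)/def2-SVP raises the barrier, counted from the separated molecules, by 4.4 kcal/mol. In electronic energy in the gas phase, the change from B3LYP-D3(BJ)/def2-SVP to M06-2X/6-31G(d)//B3LYP-D3(BJ)/def2-SVP raises the barrier, counted from the separated molecules, by 2.9 kcal/mol.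

Continuum solvent comes last. Going from the gas phase to the SMD (solvation model based on density) continuum model of acetonitrile at B3LYP-D3(BJ)/def2-SVP, in electronic energy, moves the barrier, counted from the separated molecules, by 0.7 kcal/mol: the two values count as about the same. Going from the gas phase to a conductor-like polarizable continuum model of toluene at B3LYP-D3(BJ)/def2-SVP, in electronic energy, moves the barrier, counted from the separated molecules, by 0.6 kcal/mol: the two values count as about the same. Going from the gas phase to the SMD (solvation model based on density) continuum model of toluene at B3LYP-D3(BJ)/def2-SVP, in electronic energy, moves the barrier, counted from the separated molecules, by 0.4 kcal/mol: the two values count as about the same.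

The step closes with a reaction energy of -27.9 kcal/mol at ωB97M-V/def2-TZVP//B3LYP-D3(BJ)/def2-SVP in the gas phase, in electronic energy, between the minima at the two ends of the path. A further value is a reaction energy of -26.3 kcal/mol at B3LYP-D3(BJ)/def2-SVP in the gas phase, in electronic energy, between the minima at the two ends of the path. A second count gives a reaction energy of -32.6 kcal/mol at ωB97M-V/def2-TZVP//B3LYP-D3(BJ)/def2-SVP in the gas phase, in electronic energy, between the separate, relaxed molecules of the two sides. The blind forecast of -22.0 kcal/mol for the reaction energy in electronic energy between the separate, relaxed molecules of the two sides at ωB97M-V/def2-TZVP//B3LYP-D3(BJ)/def2-SVP in the gas phase lies 10.6 kcal/mol over the calculated value.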